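Question: in the step `C1(=O)c2c(cccc2)C(C(=C1O)[C@@H](c1c(OC[CH:9]=[CH2:8])[c:6]cc(Br)c1)NCc1ccccc1)=O>>c12[c:6]([C@@H:9]([CH2:8])CO2)cc(Br)cc1[C@@H](NCc1ccccc1)C1C(c2c(C(C=1O)=O)cccc2)=O`, which bonds change, what does the transition state look like, and how large is the barrier?

C6 is a carbon of the bromine-bearing benzene ring, drawn as a radical centre with no hydrogen on it. Next to C6 stands the ring carbon that carries the ether oxygen. On its other side, one ring carbon separates C6 from the carbon that bears bromine. The ether oxygen leads through a methylene group to C9, the inner carbon of the alkene, and C8 is the methylene end of that alkene. The benzylamino group and the hydroxynaphthoquinone unit share one carbon attached to the benzene ring, and the ring carbon that carries it is a neighbour of the oxygen-bearing ring carbon.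

The reaction is a five-membered ring closure by an aryl radical onto an allyl group.

The drawn structures demand one new bond: C9-C6 forms. C8-C9 falls to a single bond, and in the product C8 is a methylene radical outside the new ring, which contains the ether oxygen.

How long is the forming bond at the transition state, and how far has the alkene bond stretched there? The optimised transition state has C9-C6 measuring 2.32 Å in the transition structure and C8-C9 at 1.34 Å at the saddle point. Beside these, the calculation places C8-C9 at 1.32 Å at the reactant end of the path. For the opposite side it gives C9-C6 measuring 1.52 Å at the product end and C8-C9 at 1.48 Å at the product end.

How high is the barrier, and where does the step finish in energy? For the energies, the zero is the starting minimum, in gas-phase free energy (Grimme's treatment of low modes, 298 K, 1 atm). OrbMol v2 (a neural network potential) provided the structures and energies. The computation shows a 3.3 kcal/mol barrier. For the whole step it finds a reaction energy of -33.5 kcal/mol, between the two end minima. The barrier rests on a single initial conformer. The potential imitates ωB97M-V/def2-TZVPD.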